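What should I allow for on the barrier of a step like this one when the kind of calculation changes?

Let us read the groups off the drawing, `[H]/N=[C:9](/[N:4]=[CH:1]\C)[N:7](C)N>>C[CH:1]([N:4]=[C:9]=N)[N:7](C)N`: C1 bears a methyl group and one hydrogen and is double-bonded to N4, N4 is single-bonded to C9, C9 carries a terminal imine nitrogen with its hydrogen, and N7 on C9 bears a methyl group and an amino group. A carbon-nitrogen bond forms, a carbon-nitrogen bond breaks, a carbon-nitrogen single bond becomes a double bond and a carbon-nitrogen double bond becomes a single bond: this step and the other members of its class, steps that start from one molecule, taken from a public data set and computed anew, share this pattern of bonds. In the steps of one class the same bonds change and the same ones share an atom; the members have at most 10 non-hydrogen atoms.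

The reactant is a single open chain: C1, N4, C9 and N7 stand in a row, and C9 is the carbon with three nitrogens on it. N7, with its methyl and amino groups, passes from C9 to C1. The N7-C1 bond forms and the N7-C9 bond breaks. C1-N4 drops to a single bond and C9-N4 rises to a double bond. At the saddle point the four atoms C1, N4, C9 and N7 make up the ring of the reacting atoms. In the product, C1 bears N7, N4, a methyl group and a hydrogen, and C9 bears two nitrogens, each by a double bond.

Geometries from B3LYP-D3(BJ)/def2-SVP; on them electronic energies in the gas phase, barriers from the minimum at the reactant end of the path. 49.8 kcal/mol at B3LYP/def2-SVP, 48.4 kcal/mol at B3LYP-D3(BJ)/def2-SVP: this step's barrier moves by -1.4 kcal/mol between the two. Eight of ten of the 116 steps of its class computed alike show a move between -2.3 kcal/mol and 0.0 kcal/mol, with a median of -0.7 kcal/mol: this step lies inside that span. The class's median move, -0.7 kcal/mol, is smaller than the allowance, so it is the allowance that counts; what carries over to a next step computed alike is the barrier at B3LYP/def2-SVP plus the class's median, with an allowance of 1.6 kcal/mol, as an estimate of the barrier at B3LYP-D3(BJ)/def2-SVP: it held in eight of ten or more of these steps. This step's own barriers, 49.8 kcal/mol at B3LYP/def2-SVP and 48.4 kcal/mol at B3LYP-D3(BJ)/def2-SVP, differ by 1.4 kcal/mol; the class's median added gives a sum of 49.1 kcal/mol, 0.7 kcal/mol away: within the allowance. This step is one of the 116 steps counted.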